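Which bonds are new and which are gone on the product side of the step `CC(C)C[C:3]([C-:1](C(F)(F)F)[N+:8](C)=[CH2:7])=[O:5]>>CC(C)C[C:3]1=[C:1](C(F)(F)F)[N:8](C)[CH2:7][O:5]1`? As drawn, from left to right, this step is a ring closure of an acyl azomethine ylide to a 4-oxazoline. An isobutyl group sits on C3, the carbon of the reactant's carbonyl group, and O5 is the oxygen of that carbonyl group. Next to C3 stands C1, which bears the trifluoromethyl group and the formal negative charge. N8, bonded to C1, bears a methyl group and the formal positive charge. C7 is a methylene end, doubly bonded to N8. The reactant is an open chain, and the run O5, C3, C1, N8, C7 has O5 at one end and C7 at the other. The product is a neutral five-membered ring with one oxygen and one nitrogen in it. One bond is new: C7-O5 forms, and it closes the ring. No pair of atoms bonded in the reactant comes apart; what is gone is one bond out of each of two double bonds. C3-O5 drops to a single bond. N8-C7 drops to a single bond. C1-C3 rises to a double bond, and the formal charges on C1 and N8 are gone on the product side. The two reaction energies told here are taken between the reactant and the product, each at its lowest located minimum, as the product side's energy less the reactant side's; the level is B3LYP-D3(BJ)/def2-SVP in the gas phase, for geometries and harmonic frequencies too; throughout this class one molecule becomes another. In electronic energy the reaction energy is -11.4 kcal/mol, with zero-point energy -10.1 kcal/mol: this step's correction comes to +1.3 kcal/mol. Every vibration keeps some energy even at absolute zero, its zero-point energy, and the correction is the change of that energy; as many molecules leave as entered, and what changes is how stiff the vibrations are. Over all 17,607 computed steps in which one molecule becomes another, whatever their class, none larger than 26 non-hydrogen atoms, the middle one of the corrections is 0.0 kcal/mol; four in five stay between -0.9 kcal/mol and +1.9 kcal/mol; where no class is known, the rule by the count of molecules adds nothing to the electronic reaction energy; keep a margin of 1.9 kcal/mol. In this class by itself 55 steps are counted: a median correction of +1.1 kcal/mol, with four in five from +0.9 kcal/mol to +1.3 kcal/mol; the step told here stands at the upper end of that range. The class's own rule puts the reaction energy with zero-point energy of a further step of the class at its electronic reaction energy plus 1.1 kcal/mol, margin 0.2 kcal/mol, and at least four in five of the counted corrections lie that near the median; both margins are on the correction between the two kinds of energy, neither on the level's own error. This step by the count of molecules: -11.4 kcal/mol unchanged, against -10.1 kcal/mol from the calculation, a gap of 1.3 kcal/mol, inside the count's margin of 1.9 kcal/mol. By the class's median, -11.4 kcal/mol plus 1.1 kcal/mol, the estimate for this step is -10.3 kcal/mol: a gap of 0.2 kcal/mol to the computed -10.1 kcal/mol, inside the class's margin of 0.2 kcal/mol; the nearer estimate is the class's.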